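`CO[C@@H]1[C@@H](C=O)[C@H:9]2[CH:4]=[N:8][C@:6]1(C)[N:1]=[N:3]2`

Let us start with what sits on the two bridgehead carbons. C6 carries a methyl group, the ring nitrogen N8, the bridge nitrogen N1 and the ring carbon that bears the methoxy group. C9 carries one hydrogen, the ring carbon C4, the bridge nitrogen N3 and the ring carbon that bears the aldehyde group. Three bridges of two atoms each span C6 and C9: C4 and N8, joined by a double bond; N1 and N3, joined by another; and the two saturated carbons. Here is the step on the board: `CO[C@@H]1[C@@H](C=O)[C@H:9]2[CH:4]=[N:8][C@:6]1(C)[N:1]=[N:3]2>>CO[C@@H]1[C@@H](C=O)[CH:9]=[CH:4][N:8]=[C:6]1C.[N:3]#[N:1]`. As drawn, from left to right, this step is a retro-Diels-Alder loss of dinitrogen from the bicyclic adduct of an azine and an alkene.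

Reading across the arrow, C6-N1 and N3-C9 break. In the ring that remains, C9-C4 rises to a double bond, C6-N8 rises to a double bond and C4-N8 drops to a single bond, while N1-N3 becomes the triple bond of dinitrogen.

The forecaster reasoned that the bridge should leave readily because the product would gain the very strong nitrogen triple bond and a conjugated pi system. The forecaster judged that the barrier should be that of an easy thermal process. The forecaster argued that the step should run steeply downhill because two ordinary carbon-nitrogen single bonds would be traded for the extra bonding in dinitrogen and two new pi bonds in the ring.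

Before we write any energy on the board, a word on how we count: energies are given in electronic energy at ωB97M-V/def2-TZVP//B3LYP-D3(BJ)/def2-SVP in the gas phase and a barrier is counted from the reactant at its lowest located minimum, unless something else is named. How high is the climb? The calculation finds a 9.6 kcal/mol barrier in electronic energy above the reactant at its lowest located minimum at ωB97M-V/def2-TZVP//B3LYP-D3(BJ)/def2-SVP in the gas phase. The blind forecast of 18.0 kcal/mol for the barrier in electronic energy above the reactant at its lowest located minimum at ωB97M-V/def2-TZVP//B3LYP-D3(BJ)/def2-SVP in the gas phase turned out 8.4 kcal/mol too high.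

Next we ask what the same saddle point looks like under the other methods. Keeping the structures of the saddle point and of the minima on both sides as B3LYP-D3(BJ)/def2-SVP gave them, the barrier in electronic energy above the reactant at its lowest located minimum in the gas phase is 5.8 kcal/mol at B3LYP-D3(BJ)/def2-SVP, 9.7 kcal/mol at ωB97X-D/6-311+G(d,p), 9.7 kcal/mol at ωB97X-D/def2-TZVP and 9.6 kcal/mol at ωB97M-V/def2-TZVP. We mark the two shifts beside those entries. Going from B3LYP-D3(BJ)/def2-SVP to ωB97X-D/6-311+G(d,p)//B3LYP-D3(BJ)/def2-SVP, in electronic energy in the gas phase, raises the barrier, counted from the reactant at its lowest located minimum, by 3.9 kcal/mol. Likewise, going from B3LYP-D3(BJ)/def2-SVP to ωB97X-D/def2-TZVP//B3LYP-D3(BJ)/def2-SVP, in electronic energy in the gas phase, raises the barrier, counted from the reactant at its lowest located minimum, by 3.9 kcal/mol.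

Where does the step lead? We start with a reaction energy that comes to -34.6 kcal/mol in electronic energy between the minima at the two ends of the path at B3LYP-D3(BJ)/def2-SVP in the gas phase. We then write a reaction energy that comes to -36.2 kcal/mol in electronic energy between the minima at the two ends of the path at ωB97M-V/def2-TZVP//B3LYP-D3(BJ)/def2-SVP in the gas phase. Beside it stands a reaction energy that comes to -33.6 kcal/mol in electronic energy between the separate, relaxed molecules of the two sides at ωB97M-V/def2-TZVP//B3LYP-D3(BJ)/def2-SVP in the gas phase. The blind forecast of -56.0 kcal/mol for the reaction energy in electronic energy between the separate, relaxed molecules of the two sides at ωB97M-V/def2-TZVP//B3LYP-D3(BJ)/def2-SVP in the gas phase turned out 22.4 kcal/mol too low.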